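Reactant end of the path, every bond still as drawn, and the whole step in one line: `[CH:2]#[N+:4][NH-:3].COC(=O)O[CH:9]=[CH2:7]>>COC(=O)O[C@@H:9]1[CH:2]=[N:4][NH:3][CH2:7]1`. As drawn, from left to right, this step is a 1,3-dipolar cycloaddition of a nitrile imine to an alkene.

Left partner, the nitrile imine `[CH:2]#[N+:4][NH-:3]`: a chain of three heavy atoms, C2, N4, N3. C2 carries one hydrogen and a triple bond to N4. N4 holds the formal plus charge and has no hydrogen. N3 carries one hydrogen and the formal minus charge, and a single bond joins it to N4. Nothing else hangs on this chain, so the two ends that will react bear one hydrogen each and no other group.

Right partner, the alkene `COC(=O)O[CH:9]=[CH2:7]`: C9 and C7 share the double bond. C7 is a methylene end, with two hydrogens and no other group. C9 carries one hydrogen and the oxygen of a methyl carbonate group. That puts the substituent directly on a reacting atom, joined through its oxygen; next to that oxygen stands the carbonyl carbon of the group, and the group ends in a methoxy. None of the bonds inside this group changes as drawn, and it rides through the step as a spectator on C9.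

Now the pairing. Two bonds form: C2-C9 and N3-C7. The carbon end of the chain meets the carbon that bears the carbonate, and the nitrogen end meets the methylene end. C2-N4 drops to a double bond. C9-C7 drops to a single bond. N4-N3 is drawn single on both sides of the arrow. Nothing breaks as drawn. At the saddle point the reacting atoms C2, C9, C7, N3 and N4 form a ring of five atoms.

The product `COC(=O)O[C@@H:9]1[CH:2]=[N:4][NH:3][CH2:7]1` is a neutral five-membered ring, running C9, C2, N4, N3, C7 and back to C9. N4 and N3 carry no formal charge there. C2 keeps its hydrogen and has its double bond to N4, N3 keeps its hydrogen, and C7 is a ring methylene between N3 and C9. C9 is drawn as a stereocentre, with its hydrogen, the carbonate oxygen, C2 and C7 around it.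

Energies are electronic, at B3LYP-D3(BJ)/def2-SVP in the gas phase, counted from the complex of the two partners; how far a bond has come means the share made of its change in Wiberg bond order between the path's two ends. The step has a barrier of 11.8 kcal/mol and a reaction energy of -54.6 kcal/mol. The saddle point has C2-C9 at 2.30 Å (bond order 0.28) and N3-C7 at 2.32 Å (bond order 0.27). At the saddle point the two forming bonds have come 27% of their way on the mean; its class, 273 steps computed alike, has a median of 23%, with eight of ten from 19% to 26%: this step lies at the upper edge of that span, within a point of its end. Up to a reaction energy of -56.0 kcal/mol, their median, these steps make up the more downhill half, with saddle points at a median of 22%; the other half at 25%: in this class the bonds have come less far at the saddle points of the more downhill steps; this step is of the less downhill half. Three classes computed alike, in the order of their median reaction energies, each with that median and with the median of how far the bonds have come at its saddle points: this step's own class, 273 steps: -56.0 kcal/mol, 23%; 43 steps of the kind a retro-Diels-Alder loss of an alkene from a bicyclooctadiene to an arene: -10.3 kcal/mol, 50%; 409 steps of the kind a retro-hetero-Diels-Alder loss of carbon dioxide from a 3,6-dihydro-2-pyranone to a diene: -0.4 kcal/mol, 53%. On a next step of this step's class allow for 4 points to either side of the class's median: eight of ten or more of its steps lie within that; less far the more downhill that next step is.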